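The bonds to be made in `C1C[N+:6]([O-:3])=[CH:1]C1.c1coc([C:4]#[CH:8])n1>>c1coc([C:4]2=[CH:8][C@H:1]3CCC[N:6]3[O:3]2)n1` are C1-C8 and O3-C4, and the bonds to be given up are one of the two links of the double bond C1-N6 and one of the three links of the triple bond C8-C4. As drawn, from left to right, this step is a 1,3-dipolar cycloaddition of a nitrone to an alkyne. The nitrone is `[O-:3][N+:6]1=[CH:1]CCC1`, and the alkyne is `[CH:8]#[C:4]c1ncco1`. In the nitrone, a five-membered ring holds N6, C1 and three methylene groups. N6 carries the formal positive charge, and O3, bonded to N6 alone, carries the formal negative charge. C1 is the carbon of the double bond to N6, and it bears one hydrogen and one ring methylene group. N6 bears, besides O3 and C1, the other end of that methylene chain. In the alkyne, C8 is the terminal carbon and bears one hydrogen. C4 is the internal carbon, and it is bonded to an oxazole ring at the ring carbon that stands between the ring oxygen and the ring nitrogen. The two remaining carbons of the oxazole ring each bear one hydrogen and belong to none of the bonds that change. The orientation can be read from the labels: the hydrogen-bearing carbon C1 of the nitrone joins the terminal carbon C8, and the oxygen O3 joins C4, the alkyne carbon that bears the oxazole ring. The product is `[CH:8]1=[C:4](c2ncco2)[O:3][N:6]2CCC[C@H:1]12`. In it, C1-N6 drops to a single bond, and C8-C4 is drawn as a double bond where the alkyne has a triple bond. O3-N6 is drawn as a single bond on both sides, and the formal charges of the nitrone are gone from the drawing. C1 is now a stereocentre that bears one hydrogen, the ring methylene group, N6 and C8. C4 bears O3 and the oxazole ring, and C8 keeps its hydrogen. The new ring runs through C1, C8, C4, O3 and N6, and it shares C1-N6 with the ring of the nitrone, which makes the product bicyclic with the oxazole ring attached at C4. Energies are electronic, at B3LYP-D3(BJ)/def2-SVP in the gas phase, counted from the complex of the two partners; how far a bond has come means the share made of its change in Wiberg bond order between the path's two ends. The step has a barrier of 15.4 kcal/mol and a reaction energy of -42.0 kcal/mol. At the saddle point C1-C8 measures 2.06 Å (bond order 0.41) and O3-C4 measures 2.30 Å (bond order 0.23). On the mean the two forming bonds have come 31% of their way at the saddle point; the 258 steps of its class computed alike show a median of 31%, eight of ten between 28% and 33%: this step lies inside that span. These steps split at their median reaction energy, -43.2 kcal/mol: the more downhill half has its saddle points at a median of 29%, the other half at 32%: in this class the bonds have come less far at the saddle points of the more downhill steps; this step is of the less downhill half. Three classes computed alike, in the order of their median reaction energies, each with that median and with the median of how far the bonds have come at its saddle points: this step's class, 258 steps: -43.2 kcal/mol, 31%; a Claisen-type [3,3]-sigmatropic rearrangement of an allyl vinyl or allyl aryl ether, sulfide or amine, 2,211 steps: -16.3 kcal/mol, 44%; an electrocyclic ring opening of a cyclobutenone to a vinylketene, 709 steps: -1.0 kcal/mol, 59%. On a next step of this step's class allow for 3 points to either side of the class's median: eight of ten or more of its steps lie within that; less far the more downhill that next step is.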